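Five atoms form the ring in which the bonds change, and the drawn reaction of the ethyl member shows them: `c1ccc([N+:4](=[CH2:7])[O-:1])cc1.CC[C:2]#[CH:5]>>CC[C:2]1=[CH:5][O:1][N:4](c2ccccc2)[CH2:7]1`. The molecule `[CH2:7]=[N+:4]([O-:1])c1ccccc1` brings O1, N4 and C7, with a phenyl ring on N4. The molecule `[CH:5]#[C:2]CC` brings C2 and C5, the two ends of a triple bond. Two bonds form, C7-C2 and O1-C5, and they close the ring of `CC[C:2]1=[CH:5][O:1][N:4](c2ccccc2)[CH2:7]1`. C7-N4, drawn double on the left, drops to a single bond, and C2-C5, drawn triple on the left, is drawn double on the right.

All five members share this ring and this partner for the triple bond; they differ in the group on C2. Beside the ethyl member stand four others: `[CH:5]#[C:2]Cl` carries the chloro group, `[CH:5]#[C:2]Br` the bromo group, `[CH:5]#[C:2]CO` the hydroxymethyl group and `[CH:5]#[C:2]SC` the methylthio group. That group sits directly on a reacting atom, C2, the atom that joins C7, while C5 carries a hydrogen in every member. By the atom bound to C2 the members fall into three sets: carbon in the ethyl and hydroxymethyl members, a halogen in the chloro and bromo members, sulfur in the methylthio member. Does that grouping mean anything for the energy? How high is the climb in each member, and what changes along with it? A drawing cannot say.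

An energy needs a convention behind it. Here the level is ωB97M-V/def2-TZVP//B3LYP-D3(BJ)/def2-SVP in the gas phase, energies are told in electronic energy and a barrier is measured from the separated molecules, save where something else is named. Begin with the ethyl and chloro members: the barrier in electronic energy above the separated molecules at ωB97M-V/def2-TZVP//B3LYP-D3(BJ)/def2-SVP in the gas phase for the chloro member, 10.7 kcal/mol, is lower than that for the ethyl member, 12.1 kcal/mol. The hydroxymethyl and bromo members are the next pair: the barrier in electronic energy above the separated molecules at ωB97M-V/def2-TZVP//B3LYP-D3(BJ)/def2-SVP in the gas phase for the hydroxymethyl member, 9.0 kcal/mol, and that for the bromo member, 9.7 kcal/mol, are about the same. Left over is a barrier of 8.0 kcal/mol in electronic energy above the separated molecules at ωB97M-V/def2-TZVP//B3LYP-D3(BJ)/def2-SVP in the gas phase for the methylthio member. The calculation finds a range of 4.1 kcal/mol between the lowest and the highest value of the barrier in electronic energy above the separated molecules at ωB97M-V/def2-TZVP//B3LYP-D3(BJ)/def2-SVP in the gas phase in the series.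

Heights alone leave open what changes along with them, and a careful reader takes one quantity at a time. What is the energy of the whole step in each member? The calculation lines them up in rising order of the reaction energy in electronic energy between the separate, relaxed molecules of the two sides at ωB97M-V/def2-TZVP//B3LYP-D3(BJ)/def2-SVP in the gas phase: the bromo member, -57.2 kcal/mol, and the chloro member, -57.2 kcal/mol, about the same; the hydroxymethyl member, -54.5 kcal/mol; the methylthio member, -53.2 kcal/mol; the ethyl member, -51.6 kcal/mol. Does the reaction energy go along with the barrier here? Among the five members, in four of the seven pairs that differ in both, the lower barrier in electronic energy above the separated molecules at ωB97M-V/def2-TZVP//B3LYP-D3(BJ)/def2-SVP in the gas phase goes with the lower reaction energy between the separate, relaxed molecules of the two sides, in the other three with the higher: the two do not go one way together.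

Now the transition state itself. By bond order is meant the Wiberg bond order in the IAO basis, at B3LYP-D3(BJ)/def2-SVP. How far have the bonds come there? The transition state is early in all five members. One member deserves a look of its own, the one with sulfur on C2: C7-C2 stands at 29% of its change in bond order at the transition state of the methylthio member, and O1-C5 stands at 29% of its change in bond order. O1-C5 and C7-C2 are about equally far along at the transition state of the methylthio member.

What remains to be known is the length of each new bond at the saddle point. The optimised structures place the members in rising order of the length of O1-C5 at the transition state: the methylthio member, 2.11 Å; the ethyl member, 2.18 Å, and the hydroxymethyl member, 2.18 Å, about the same; the bromo member, 2.22 Å, and the chloro member, 2.22 Å, about the same. Does the O1-C5 distance at the transition state go along with the barrier here? Among the five members, in four of the six pairs that differ in both, the lower barrier in electronic energy above the separated molecules at ωB97M-V/def2-TZVP//B3LYP-D3(BJ)/def2-SVP in the gas phase goes with the shorter O1-C5 distance at the transition state, in the other two with the longer: the two do not go one way together; in one further pair the barrier differs though that distance does not.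

The other new bond is C7-C2. How long is it in each structure? The first three structures have C7-C2 at 2.19 Å at the transition state of the ethyl member, C7-C2 at 2.21 Å at the transition state of the chloro member and C7-C2 at 2.18 Å at the transition state of the hydroxymethyl member. The two remaining structures have C7-C2 at 2.23 Å at the transition state of the bromo member and C7-C2 at 2.27 Å at the transition state of the methylthio member. Does the C7-C2 distance at the transition state go along with the barrier here? Among the five members, in every pair that differs in both, the lower barrier in electronic energy above the separated molecules at ωB97M-V/def2-TZVP//B3LYP-D3(BJ)/def2-SVP in the gas phase goes with the longer C7-C2 distance at the transition state; in three further pairs the barrier differs though that distance does not.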